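Student: Where on its path does the saddle point lie when this tetrazole gives up dinitrogen, and how does that stand among steps of its kind?

Tutor: Let us begin with the bonds, in `C[n:4]1[n:9][n:6][c:1](-c2ccc(C3OCCO3)cc2)[n:2]1>>C[N-:4][N+:2]#[C:1]c1ccc(C2OCCO2)cc1.[N:9]#[N:6]`: C1-N6 and N4-N9 have to break, and no bond has to be made between atoms that start out unbonded. The step drawn here, read from left to right, is a loss of dinitrogen from a 2,5-disubstituted tetrazole to a nitrile imine.

Take the reactant. The tetrazole is a five-membered ring of four nitrogen atoms and one carbon atom. Walking round it, N4 is bonded to N9, N9 to N6, N6 to C1, C1 to N2, and N2 back to N4. Once C1-N6 and N4-N9 are cut, the pair N9 and N6 leaves the ring as dinitrogen, and N9-N6 is drawn as a triple bond in that product. What stays behind is an open chain of three atoms, C1, N2 and N4. In it C1-N2 is drawn as a triple bond, N2 carries a formal positive charge and N4 a formal negative charge. The reactant as drawn has no formal charges, and neither does dinitrogen.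

Now the groups on these atoms. N4 bears a methyl group, in the ring and in the chain. C1 bears a benzene ring, in the reactant and in the product. At the position of that benzene ring opposite C1 stands a further five-membered ring, with two oxygen atoms and three carbon atoms, joined to the benzene ring through the carbon between the two oxygens. N2, N6 and N9 carry no substituent. N2 has C1 on one side and N4 on the other, so it stands next to both substituted atoms. None of the bonds of the benzene ring or of the oxygen ring is among those that change.

That is the whole of the drawn change: two ring bonds cut, one pair of nitrogen atoms released, one chain left with a substituent at each end. Where the saddle point stands between those ends is a matter for the path followed from it down to both sides.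

How far a bond has come means the share that it has made of its change in Wiberg bond order between the path's two ends; energies are electronic, at B3LYP-D3(BJ)/def2-SVP, in the gas phase, counted from the minimum at the reactant end of the path. The step has a barrier of 44.0 kcal/mol and a reaction energy of +25.2 kcal/mol. The saddle point has C1-N6 at 1.83 Å (bond order 0.50) and N4-N9 at 2.15 Å (bond order 0.33). There the two breaking bonds have come 69% of their way on the mean; in its class, 74 steps computed alike, the median is 68% and eight of ten lie between 67% and 71%: this step lies inside that span. Of these steps the half with a reaction energy of +20.4 kcal/mol or under has its saddle points at a median of 68%, the other half at 69%: within a point of each other: in this class the two halves do not part; this step is of the more uphill half. Three classes, computed alike and ordered by their median reaction energies, each with that median and, behind it, the median of how far the bonds have come at its saddle points: a 1,3-dipolar cycloaddition of a nitrile oxide to an alkyne, 118 steps: -76.2 kcal/mol, 18%; a retro-Diels-Alder loss of an alkene from a bicyclooctadiene to an arene, 43 steps: -10.3 kcal/mol, 50%; this step's class, 74 steps: +20.4 kcal/mol, 68%. Eight of ten or more of the steps of this step's class keep within 3 points of its median; allow for as much on a next step of the class.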